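`O=[C:7]=[CH:6]F.C[CH:1]=[O:3]>>C[C@H:1]1[C@@H:6](F)[C:7](=O)[O:3]1`

`O=[C:7]=[CH:6]Cl.C[CH:1]=[O:3]>>C[C@@H:1]1[C@H:6](Cl)[C:7](=O)[O:3]1`

The pair shown is made of two reactions of a single class: each time, from left to right as drawn, a [2+2] cycloaddition of a ketene with a carbonyl compound to a beta-lactone.

The fluoro member and the chloro member share their aldehyde, acetaldehyde, and the four atoms at which bonds change: C1 and O3 of its carbonyl group, C6 and C7 of the ketene. On the left-hand side of each stand two separate molecules, the aldehyde and a ketene; on the right-hand side stands one molecule, a beta-lactone with a four-membered ring. The right-hand side has two bonds that the left-hand side lacks: C6-C1 and C7-O3 form. C6-C7 drops to a single bond, and C1-O3 drops to a single bond. The one group changed is the halogen: fluorine in the fluoro member, chlorine in the chloro member. On the left-hand side it sits on C6 of the ketene, and on the right-hand side it sits on C6 of the ring, an atom whose bonds change.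

Lower means further towards the negative; at 1.0 kcal/mol or less apart, two reaction energies are too close to call; the reaction energies compared are electronic ones, for the gas phase; reactants and products keep the structures optimised at B3LYP-D3(BJ)/def2-SVP, at whichever level their energy is computed; right-hand side less left-hand side, taken between the separate, relaxed molecules of the two sides: that is either member's reaction energy. Taken at B3LYP-D3(BJ)/def2-SVP, the reaction energy is -44.8 kcal/mol in the fluoro member's case and -37.9 kcal/mol in the chloro member's, so that the fluoro member lies 6.9 kcal/mol lower. For the reaction energy at B3LYP-D3(BJ)/def2-TZVP the calculation returns -38.6 kcal/mol for the fluoro member and -31.8 kcal/mol for the chloro member; the difference comes to 6.8 kcal/mol, and the lower value belongs to the fluoro member. Run the chloro member's reaction forwards and the fluoro member's backwards, on paper: the energy of that exchange is the chloro member's reaction energy less the fluoro member's. From B3LYP-D3(BJ)/def2-SVP to B3LYP-D3(BJ)/def2-TZVP, +6.2 kcal/mol is the shift of the fluoro member's reaction energy and +6.1 kcal/mol that of the chloro member's: the difference goes from +6.9 kcal/mol to +6.8 kcal/mol, a change of 0.1 kcal/mol. From 357 reactions of this class 461 pairs were formed and counted: the median shift of a reaction energy is 6.2 kcal/mol in size, the median change of a difference 0.4 kcal/mol; eight in ten differences change by 1.1 kcal/mol or less; a lower member can be named at B3LYP-D3(BJ)/def2-SVP in 393 pairs: at B3LYP-D3(BJ)/def2-TZVP the same member is lower in 382, the other in none, and the call is too close in 11; the pairs counted for the class include this pair. For a pair of the class that was not counted, take the difference as it stands at B3LYP-D3(BJ)/def2-SVP and use that value at B3LYP-D3(BJ)/def2-TZVP: eight pairs out of ten stay within 1.1 kcal/mol; the lower member stays the lower in 382 of 393 pairs that can be ranked; a difference changes by 0.4 kcal/mol in the median, a reaction energy on its own shifts by 6.2 kcal/mol: at least twice as much; what is measured is the change of level, not the error of either level. This pair: a change of 0.1 kcal/mol in the difference, within the 1.1 kcal/mol that covers eight pairs in ten; the fluoro member stays the lower member, at B3LYP-D3(BJ)/def2-SVP and at B3LYP-D3(BJ)/def2-TZVP.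

How often such an estimate holds was counted on some computed cases of the class; for further cases it may hold less often.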